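Cyano member: `N#C/[CH:4]=[CH:2]\[CH:8]=[CH2:3].N#C[C:6]#[C:7]C#N>>N#C[C@@H:4]1[CH:2]=[CH:8][CH2:3][C:6](C#N)=[C:7]1C#N`

Methoxy member: `CO/[CH:4]=[CH:2]\[CH:8]=[CH2:3].N#C[C:6]#[C:7]C#N>>CO[C@H:4]1[CH:2]=[CH:8][CH2:3][C:6](C#N)=[C:7]1C#N`

The two reactions shown share their class: either one, taken from left to right as drawn, is a Diels-Alder reaction with an alkyne as the dienophile.

The single change between the two reactions is the group on C4: a cyano group in the cyano member, a methoxy group in the methoxy member. In the cyano member, a carbon atom of that group is bonded to C4; in the methoxy member, its oxygen atom is. The left-hand side of each reaction holds two molecules. One is a diene, a chain of the four carbons C3, C8, C2 and C4, with double bonds C3-C8 and C2-C4 joined by the single bond C8-C2. The other, identical in both members, is an alkyne with the triple bond C6-C7 and a cyano group on each of these two carbons. The right-hand side of each reaction holds one molecule, a six-membered ring of C3, C8, C2, C4, C7 and C6. Two bonds are new there, C3-C6 and C4-C7. C3-C8 drops to a single bond, C2-C4 drops to a single bond, and C8-C2 rises to a double bond. C6-C7 is a double bond on the right-hand side. No bonded pair of atoms is parted. The changed group sits directly on C4, an atom whose bonds change, on both sides: at the end of the chain on the left-hand side, and on the ring carbon between C2 and C7 on the right-hand side.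

Right-hand side less left-hand side, taken between the separate, relaxed molecules of the two sides: that is either member's reaction energy; the same structures, those optimised at B3LYP-D3(BJ)/def2-SVP, are used at both levels; neither the kind of energy nor the medium changes: each number is an electronic reaction energy in the gas phase; a difference of 1.0 kcal/mol or less is too close to call; above that, the lower reaction energy is the more negative or less positive one. The reaction energies at B3LYP/def2-SVP are -47.4 kcal/mol (the cyano member) and -51.8 kcal/mol (the methoxy member); the two differ by 4.4 kcal/mol, with the methoxy member the lower. The cyano member's reaction energy at B3LYP-D3(BJ)/def2-SVP amounts to -55.9 kcal/mol, the methoxy member's to -60.8 kcal/mol; the methoxy member's reaction energy is the lower of the two, by 4.9 kcal/mol. The difference, the methoxy member's reaction energy less the cyano member's, is what a formal exchange would cost or give: the methoxy member's reaction forwards together with the cyano member's backwards. On going from B3LYP/def2-SVP to B3LYP-D3(BJ)/def2-SVP the reaction energy of the cyano member shifts by -8.5 kcal/mol, the one of the methoxy member by -9.0 kcal/mol; the difference was -4.4 kcal/mol and becomes -4.9 kcal/mol: a change of 0.5 kcal/mol. For 67 pairs from 89 reactions of the class, a reaction energy shifts by 8.3 kcal/mol in the median, a difference by 0.2 kcal/mol (sizes only); eight in ten differences change by 0.6 kcal/mol at most; ranking is possible at B3LYP/def2-SVP for 51 pairs: at B3LYP-D3(BJ)/def2-SVP the ranking comes out the same in 49, opposite in none, too close to call in 2; that count includes this pair. Given a further pair from this class, take the difference at B3LYP-D3(BJ)/def2-SVP to be its value at B3LYP/def2-SVP: within 0.6 kcal/mol of that value eight times out of ten; in 49 of the 51 ranked pairs the lower member stays the same; for a single reaction energy the median shift is 8.3 kcal/mol, two times the difference's 0.2 kcal/mol or more; the accuracy of either level is not what these counts test. The rule, applied to this pair, misses by 0.5 kcal/mol, within the 0.6 kcal/mol allowed; the methoxy member stays the lower member, at B3LYP/def2-SVP and at B3LYP-D3(BJ)/def2-SVP.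

How often such an estimate holds was counted on some computed cases of the class; for further cases it may hold less often.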